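`C/C(C1OCCO1)=[C:1]1\[CH2:2][C:6](=O)[O:7]1`

What becomes of the bonds C2-C1, C6-O7, C2-C6 and O7-C1 in `C/C(C1OCCO1)=[C:1]1\[CH2:2][C:6](=O)[O:7]1>>CC(C1OCCO1)=[C:1]=[O:7].O=[C:6]=[CH2:2]`, and what barrier does this step have?

As drawn, from left to right, this step is a [2+2] cycloreversion of a 4-alkylidene beta-lactone to two ketenes.

C2-C1 and C6-O7 are the two bonds that break. They are opposite edges of the four-membered ring of the reactant, whose members run C1, C2, C6, O7 around it. C2-C6 and O7-C1 are single bonds in this ring, and each rises to a double bond. No connection appears between atoms that were unbonded in the reactant.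

C1 is a ring carbon bonded to C2 and O7, and it carries a double bond to a carbon outside the ring. That outer carbon bears a methyl group and a five-membered dioxolane ring, joined through the carbon between its two oxygen atoms. C2 is a methylene group between C1 and C6. C6 is the lactone carbonyl carbon, bonded to C2 and O7 and carrying the carbonyl oxygen. O7 is the ring oxygen that bridges C6 and C1. The methyl group and the dioxolane ring stand on the outer carbon, and C2, C6 and O7 carry no substituent beyond those named.

The four-membered ring is gone in the products, and two open molecules stand in its place. In `CC(=[C:1]=[O:7])C1OCCO1`, C1 now bears double bonds to O7 and to the outer carbon. In `[CH2:2]=[C:6]=O`, C6 now bears double bonds to C2 and to the carbonyl oxygen, and C2 is a methylene end.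

The geometries come from B3LYP-D3(BJ)/def2-SVP; the barriers, electronic energies in the gas phase, count from the reactant at its lowest located minimum.

The barrier of this step: 49.5 kcal/mol at B3LYP-D3(BJ)/def2-SVP; 51.2 kcal/mol at ωB97M-V/def2-TZVP; the move, +1.7 kcal/mol.

Over 55 steps of the class, computed alike, that change has a median of +2.0 kcal/mol; its middle eight tenths run from +0.8 kcal/mol to +3.6 kcal/mol: this step lies inside that span.

The barrier at B3LYP-D3(BJ)/def2-SVP with the class's median added came within 1.6 kcal/mol of the barrier at ωB97M-V/def2-TZVP in eight of ten or more of these steps: allow for as much on a next step of the class.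

On this step itself 49.5 kcal/mol with the median added gives 51.5 kcal/mol, 0.3 kcal/mol from the 51.2 kcal/mol at ωB97M-V/def2-TZVP: within that allowance; with nothing added the two barriers lie 1.7 kcal/mol apart; this step is itself among the 55 steps counted.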